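Let us begin with what stands on the reacting atoms of `C/[CH:3]=[CH:2]/[CH:7]=[CH:4]/CO`: C3 carries a methyl group, C4 carries a hydroxymethyl group, and C2 and C7, in the middle of the chain, each carry one hydrogen. In `c1coc([CH:9]=[O:5])n1`, O5 is doubly bonded to C9, and C9 carries one hydrogen and a five-membered ring with one oxygen and one nitrogen, joined through the ring carbon between those two atoms. We write the whole step on the board: `C/[CH:3]=[CH:2]/[CH:7]=[CH:4]/CO.c1coc([CH:9]=[O:5])n1>>C[C@@H:3]1[CH:2]=[CH:7][C@H:4](CO)[C@@H:9](c2ncco2)[O:5]1`. As drawn, from left to right, this step is a hetero-Diels-Alder reaction of a diene with a heterodienophile.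

Reading the two sides, C4-C9 forms, C3-O5 forms, and a six-membered ring closes with O5 in it. C9-O5 drops to a single bond, C2-C3 and C4-C7 each drop to a single bond, and C7-C2 rises to a double bond. The methyl group stays on C3, the hydroxymethyl group on C4 and the five-membered ring on C9.

We have one set of structures for all of this: the saddle point and the minima on both sides were optimised at B3LYP-D3(BJ)/def2-SVP, and each other level is a single point on those structures. How high is the barrier at the level of the structures? And how far does the number differ when we keep the structures and change the level? From here on, unless the sentence names something else, read every energy as electronic energy at B3LYP-D3(BJ)/def2-SVP in the gas phase and every barrier as measured from the separated molecules. This step's numbers are for its exo transition state, which lies above the endo one.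

We take the shifts one at a time. In electronic energy in the gas phase, the change from B3LYP-D3(BJ)/def2-SVP to B3LYP/6-31G(d)//B3LYP-D3(BJ)/def2-SVP raises the barrier, counted from the separated molecules, by 10.5 kcal/mol. Next on the board, in electronic energy in the gas phase, the change from B3LYP-D3(BJ)/def2-SVP to PBE0-D3(BJ)/def2-TZVP//B3LYP-D3(BJ)/def2-SVP raises the barrier, counted from the separated molecules, by 2.5 kcal/mol. Beside that we write that in electronic energy in the gas phase, the change from B3LYP-D3(BJ)/def2-SVP to ωB97M-V/def2-TZVP//B3LYP-D3(BJ)/def2-SVP raises the barrier, counted from the separated molecules, by 6.0 kcal/mol. And for the remaining level, in electronic energy in the gas phase, the change from B3LYP-D3(BJ)/def2-SVP to ωB97X-D/def2-SVP//B3LYP-D3(BJ)/def2-SVP raises the barrier, counted from the separated molecules, by 3.7 kcal/mol.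

Now the barriers themselves. Keeping the structures of the saddle point and of the minima on both sides as B3LYP-D3(BJ)/def2-SVP gave them, the barrier in electronic energy above the separated molecules in the gas phase is 11.8 kcal/mol at B3LYP-D3(BJ)/def2-SVP, 22.3 kcal/mol at B3LYP/6-31G(d), 14.3 kcal/mol at PBE0-D3(BJ)/def2-TZVP, 17.8 kcal/mol at ωB97M-V/def2-TZVP and 15.5 kcal/mol at ωB97X-D/def2-SVP.

Now the reaction energies, in the same order. We open with a reaction energy of -27.8 kcal/mol at B3LYP-D3(BJ)/def2-SVP in the gas phase, in electronic energy, between the separate, relaxed molecules of the two sides. Then we write a reaction energy of -16.6 kcal/mol at B3LYP/6-31G(d)//B3LYP-D3(BJ)/def2-SVP in the gas phase, in electronic energy, between the separate, relaxed molecules of the two sides. Beside it stands a reaction energy of -28.6 kcal/mol at PBE0-D3(BJ)/def2-TZVP//B3LYP-D3(BJ)/def2-SVP in the gas phase, in electronic energy, between the separate, relaxed molecules of the two sides. Next comes a reaction energy of -29.6 kcal/mol at ωB97M-V/def2-TZVP//B3LYP-D3(BJ)/def2-SVP in the gas phase, in electronic energy, between the separate, relaxed molecules of the two sides. The board ends with a reaction energy of -34.1 kcal/mol at ωB97X-D/def2-SVP//B3LYP-D3(BJ)/def2-SVP in the gas phase, in electronic energy, between the separate, relaxed molecules of the two sides.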